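The bonds we have to make and break in `C/[CH:7]=[CH:10]/Br.O=[N+]([O-])c1ccc([C:5](=[O:6])[O:1][OH:4])cc1>>C[C@H:7]1[C@H:10](Br)[O:4]1.O=[N+]([O-])c1ccc([C:5]([OH:6])=[O:1])cc1` are these: C7-O4, C10-O4 and H4-O6 form, and O4-H4 and O4-O1 break.

The step drawn here, read from left to right, is an epoxidation of an alkene by a peracid (the Prilezhaev reaction).

Let us read the board slowly. On the left, C7 carries the methyl group, C10 carries the bromine atom, and the two carbons are joined by a double bond. In the peracid we can trace the chain from C5 through O1 and O4 to H4, and O6 is the carbonyl oxygen on C5. On the right, O4 is bonded to both C7 and C10, the former H4 stands on O6, and O1 is the carbonyl oxygen on C5. So C7-C10 drops to a single bond, C5-O6 drops to a single bond, and O1-C5 rises to a double bond. One molecule on the right holds a ring of three atoms, two carbons and one oxygen. The benzene ring with its nitro group stays in place on both sides of the arrow. O4 is the atom for us to watch: it gives up both its bonds and takes two new ones.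

We need our conventions on the board now. Unless something else is named, an energy here is an electronic energy at B3LYP-D3(BJ)/def2-SVP in the gas phase, and a barrier is counted from the complex of the two partners. The bond orders are of Wiberg's kind, in the IAO basis and the charges are IAO charges.

We begin with O4 and the four atoms around it, C7, C10, O1 and H4, together with O6. Once 1% of the stretch of the path in which the bonds change lies behind, the electronic energy at B3LYP-D3(BJ)/def2-SVP in the gas phase has come to 8.8 kcal/mol above the complex of the two partners; C7-O4 measures 2.36 Å (bond order 0.05), C10-O4 measures 2.55 Å (0.04), H4-O6 measures 1.74 Å (0.10), O4-H4 measures 0.99 Å (0.75), O4-O1 measures 1.48 Å (0.91).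

Keeping our eye on O4, where does the transition state lie? The transition state lies at 36% of the stretch of the path in which the bonds change. The calculation gives a barrier above the complex of the two partners, in electronic energy at B3LYP-D3(BJ)/def2-SVP in the gas phase that comes to 18.7 kcal/mol. Right beside it we write a barrier above the complex of the two partners, in electronic energy at ωB97M-V/def2-TZVP//B3LYP-D3(BJ)/def2-SVP in the gas phase that comes to 27.9 kcal/mol.

How far have the bonds come at that saddle point? Judged by how far the bond changes have come at the transition state, 27% on average (under 40% early, over 60% late), the transition state is early; the per cent of the stretch says where it lies on the way, which is another measure.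

And which stands further along there, O4-O1 or O4-H4? O4-O1 is further along than O4-H4 at the transition state.

What about C7-O4 against H4-O6? C7-O4 is further along than H4-O6 at the transition state.

Taking the whole stretch, do the bonds change together or one after the other? Along the path C7-O4 changes before C10-O4, and along the path O4-O1 changes before H4-O6. Now for H4 with its two oxygens, O4 and O6: along the path H4-O6 and O4-H4 change together. The path has a single stage.

Our next look goes to O4-O1, and once more to H4 between O4 and O6. Once 77% of the stretch of the path in which the bonds change lies behind, the electronic energy at B3LYP-D3(BJ)/def2-SVP in the gas phase has come to 0.4 kcal/mol below the complex of the two partners; C7-O4 measures 1.53 Å (bond order 0.81), C10-O4 measures 1.86 Å (0.60), H4-O6 measures 1.46 Å (0.31), O4-H4 measures 1.13 Å (0.55), O4-O1 measures 2.20 Å (0.09).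

From the point at 77% of that stretch the energy has 56.4 kcal/mol yet to fall to the minimum at the product end of the path. In the calculation the step has a reaction energy between the minima at the two ends of the path, in electronic energy at B3LYP-D3(BJ)/def2-SVP in the gas phase that comes to -56.8 kcal/mol.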